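Which bonds have to be made and broken between the labelled atoms in `C/[CH:8]=[CH:2]/[CH2:4][SiH2:1]c1ccco1>>C[C@@H:8]([CH:2]=[CH2:4])[SiH2:1]c1ccco1`?

As drawn, from left to right, this step is a 1,3-silyl shift of an allylsilane.

You can read the answer from the labels: Si1-C8 has to form and Si1-C4 has to break. Where does that leave the carbon chain? Look at the three carbons C4, C2 and C8. On the left, C4 is a methylene carbon with single bonds to Si1 and to C2, and C2 is a carbon bearing one hydrogen. C8 is joined to C2 by a double bond, drawn trans, and it carries the methyl group and one hydrogen. Silicon therefore stands on one end of this three-carbon unit, and the double bond lies at the other end. Now the chain itself: C2-C8 drops to a single bond, and C4-C2 rises to a double bond.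

What sits on silicon? Si1 carries two hydrogens and a furan ring, a five-membered ring of four carbons and one oxygen, attached through the ring carbon next to the oxygen. That ring and those two hydrogens stay on Si1 on both sides of the arrow.

What is new in the product? C8 now bears Si1, C2, the methyl group and its hydrogen, four different substituents, and the drawing gives this new stereocentre one configuration. C4 is now a terminal methylene carbon, doubly bonded to C2.

On geometries from B3LYP-D3(BJ)/def2-SVP throughout: electronic energies in the gas phase, with barriers from the reactant at its lowest located minimum. Between B3LYP/def2-SVP and B3LYP-D3(BJ)/def2-SVP this step's barrier moves by -0.6 kcal/mol: from 49.6 kcal/mol to 49.0 kcal/mol. In its class, 138 steps computed alike, the same change comes to -1.6 kcal/mol in the median and to between -2.6 kcal/mol and -0.4 kcal/mol in eight of ten: this step lies inside that span. Add the class's median to a barrier at B3LYP/def2-SVP: in eight of ten or more of these steps the sum lay within 1.2 kcal/mol of the barrier at B3LYP-D3(BJ)/def2-SVP; on a next step of the class allow for as much. For this step too the sum came within the allowance: 48.0 kcal/mol, 1.0 kcal/mol from its barrier at B3LYP-D3(BJ)/def2-SVP; with nothing added the two barriers lie 0.6 kcal/mol apart; this step is one of the 138 steps counted.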